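Notes to self on what "the barrier" means, worked through this step: `COC[C:3]#[N+:9][CH-:1]/[CH:8]=[N:5]/C>>COC[c:3]1[n:5](C)[cH:8][cH:1][n:9]1`.

On the left, C3 carries a methoxymethyl group and a triple bond to N9, which bears the formal positive charge. N9 is joined to C1, which bears the formal negative charge, and C1 is joined to C8, which has a double bond to N5. N5 carries a methyl group. C3-N5 is the one bond that forms. In the same step, C3-N9 drops to a double bond, C8-N5 drops to a single bond and C1-C8 rises to a double bond. The product is a five-membered ring, with the methyl group on a ring nitrogen and the methoxymethyl group on the ring carbon between the two nitrogens.

The step drawn here, read from left to right, is a ring closure of a C-imidoyl nitrile ylide to an imidazole.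

How high is the climb to the saddle point? In which kind of energy is that height quoted, and where does the count start?

For these notes, unless something else is named, an energy here is an electronic energy at ωB97M-V/def2-TZVP on geometries from B3LYP-D3(BJ)/def2-SVP in the gas phase and a barrier is counted from the reactant at its lowest located minimum. The calculation finds a barrier that comes to 2.3 kcal/mol above the reactant at its lowest located minimum, in electronic energy at ωB97M-V/def2-TZVP//B3LYP-D3(BJ)/def2-SVP in the gas phase.

Now the kinds of energy, in turn. Zero-point energy comes in next, and the step shows a barrier that comes to 2.0 kcal/mol above the reactant at its lowest located minimum, in electronic energy with zero-point energy at ωB97M-V/def2-TZVP//B3LYP-D3(BJ)/def2-SVP in the gas phase. The enthalpy of activation is the difference in enthalpy between the transition state and the reactant. That quantity appears as a barrier that comes to 1.5 kcal/mol above the reactant at its lowest located minimum, in enthalpy at ωB97M-V/def2-TZVP//B3LYP-D3(BJ)/def2-SVP in the gas phase. For free energy, the step has a barrier that comes to 2.5 kcal/mol above the reactant at its lowest located minimum, in free energy (harmonic, 1 atm) at ωB97M-V/def2-TZVP//B3LYP-D3(BJ)/def2-SVP in the gas phase. Moving the standard state brings a barrier that comes to 2.5 kcal/mol above the reactant at its lowest located minimum, in free energy (harmonic, 1 M) at ωB97M-V/def2-TZVP//B3LYP-D3(BJ)/def2-SVP in the gas phase. The treatment of the low modes comes next, with a barrier that comes to 2.4 kcal/mol above the reactant at its lowest located minimum, in free energy (low modes after Grimme, 1 atm) at ωB97M-V/def2-TZVP//B3LYP-D3(BJ)/def2-SVP in the gas phase. Its partner at the other standard state is a barrier that comes to 2.4 kcal/mol above the reactant at its lowest located minimum, in free energy (low modes after Grimme, 1 M) at ωB97M-V/def2-TZVP//B3LYP-D3(BJ)/def2-SVP in the gas phase.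

Where does the count begin? The left side is one molecule, so there are no separated partners and no complex to set against each other. The reactant at its lowest located minimum is the zero of every barrier so far. The minimum at the reactant end of the path is a starting point of its own. Counted from there, the step has a barrier that comes to 2.3 kcal/mol above the minimum at the reactant end of the path, in electronic energy at ωB97M-V/def2-TZVP//B3LYP-D3(BJ)/def2-SVP in the gas phase.

Last, where the step leads. The step has a reaction energy that comes to -53.9 kcal/mol between the minima at the two ends of the path, in electronic energy at B3LYP-D3(BJ)/def2-SVP in the gas phase. The step shows a reaction energy that comes to -62.1 kcal/mol between the minima at the two ends of the path, in electronic energy at ωB97M-V/def2-TZVP//B3LYP-D3(BJ)/def2-SVP in the gas phase.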